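`C[C:2](=[O:6])[C:1](O)(O)[C:9](C)=O`

Start with the bonds, class. C9-O6 forms and C1-C9 breaks: these are the two changes you can read straight off `C[C:2](=[O:6])[C:1](O)(O)[C:9](C)=O>>C[C:2]([O:6][C:9](C)=O)=[C:1](O)O`. What does that amount to? An acetyl group leaves carbon C1 and arrives on the oxygen O6 of the neighbouring ketone. In the reactant `C[C:2](=[O:6])[C:1](O)(O)[C:9](C)=O`, C1 carries two hydroxyl groups and sits between two acetyl groups. In the product `C[C:9](=O)[O:6][C:2](C)=[C:1](O)O`, O6 links C2 to C9. C1-C2 rises to a double bond, and C2-O6 drops to a single bond. Now count the atoms that take part: C1, C2, O6 and C9. At the saddle point these reacting atoms form a ring of four.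

You now have the step in front of you. How high is the barrier for such a shift, and where does the product lie relative to the reactant? And the question of today: how does the answer depend on the level that you name with it? Here is the convention you need to keep in mind: barriers are counted from the minimum at the reactant end of the path; unless something else is named they are given in electronic energy, in the gas phase, at B3LYP-D3(BJ)/def2-SVP. The saddle point and the minima on both sides were optimised at that level, and every other level is a single point on those structures.

Begin with the geometry's own level. For the climb the calculation finds a 49.4 kcal/mol barrier in electronic energy above the minimum at the reactant end of the path at B3LYP-D3(BJ)/def2-SVP in the gas phase. For the step as a whole you get a reaction energy in electronic energy between the minima at the two ends of the path at B3LYP-D3(BJ)/def2-SVP in the gas phase that comes to 5.3 kcal/mol.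

What if you keep everything and leave out the dispersion term? Then you have a 49.1 kcal/mol barrier in electronic energy above the minimum at the reactant end of the path at B3LYP/def2-SVP//B3LYP-D3(BJ)/def2-SVP in the gas phase. Set beside the first value, in electronic energy in the gas phase, the change from B3LYP-D3(BJ)/def2-SVP to B3LYP/def2-SVP//B3LYP-D3(BJ)/def2-SVP moves the barrier, counted from the minimum at the reactant end of the path, by 0.4 kcal/mol, which counts as about the same.

Next in line is a level with another name and another basis set. It yields a 53.4 kcal/mol barrier in electronic energy above the minimum at the reactant end of the path at M06-2X/def2-TZVP//B3LYP-D3(BJ)/def2-SVP in the gas phase. As for the shift, in electronic energy in the gas phase, the change from B3LYP-D3(BJ)/def2-SVP to M06-2X/def2-TZVP//B3LYP-D3(BJ)/def2-SVP raises the barrier, counted from the minimum at the reactant end of the path, by 3.9 kcal/mol. The two ends of the path are separated here by a reaction energy in electronic energy between the minima at the two ends of the path at M06-2X/def2-TZVP//B3LYP-D3(BJ)/def2-SVP in the gas phase that comes to 4.1 kcal/mol.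

One level remains. Its single points come out as a 52.8 kcal/mol barrier in electronic energy above the minimum at the reactant end of the path at ωB97M-V/def2-TZVP//B3LYP-D3(BJ)/def2-SVP in the gas phase, with a reaction energy in electronic energy between the minima at the two ends of the path at ωB97M-V/def2-TZVP//B3LYP-D3(BJ)/def2-SVP in the gas phase that comes to 6.9 kcal/mol. And against the starting value, in electronic energy in the gas phase, the change from B3LYP-D3(BJ)/def2-SVP to ωB97M-V/def2-TZVP//B3LYP-D3(BJ)/def2-SVP raises the barrier, counted from the minimum at the reactant end of the path, by 3.4 kcal/mol.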